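Let us put the reaction on the board and stand back for a moment: `C[C:6](N)=[CH2:4].C/[N:9]=[CH:5]\C>>C[N:9]1[C@@:6](C)(N)[CH2:4][C@@H:5]1C`. The forecaster thought of a formal cycloaddition, an enamine meeting an imine to close a four-membered ring. We can read the atoms off the drawing before going on. C6 carries an amino group and a methyl group, and C4 is the methylene end. C5 carries a methyl group and one hydrogen, and N9 carries a methyl group. On the right of the arrow, C5-C4 and N9-C6 are the new bonds, and the ring they close holds C4, C5, N9 and C6.

The forecaster reasoned that the amino group on C6 would push density onto C4. It reasoned that C5 would be the electrophilic site, with N9 able to take up negative charge. The forecaster pictured a saddle point with C5-C4 well formed and N9-C6 still long. The forecaster argued that the imine should be a modest electrophile and that the enamine should be only a neutral nucleophile. Nothing around the two molecules should ease the separation of charge, and the closing ring should cost energy on top. The forecaster concluded that the barrier would be built from these costs. The forecaster judged that the transition state as a whole would be central, neither clearly early nor late.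

Now we go to the board with the computed path. Partner A is `[CH2:4]=[C:6](C)N`, which bears C4 and C6, and partner B is `C/[CH:5]=[N:9]\C`, which bears C5 and N9. In the calculation, the path runs in one stage.

We begin with the carbon-carbon contact. The finished ring has C5-C4 measuring 1.55 Å at the product end of the path, and the optimised saddle point has C5-C4 measuring 1.79 Å at the transition state. The forecast of 2.05 Å for C5-C4 came out 0.26 Å too long.

Across the ring sits the other new contact. The finished ring has N9-C6 measuring 1.49 Å at the product end of the path, and the saddle point has N9-C6 measuring 2.47 Å at the transition state. The forecast of 2.50 Å for N9-C6 came out 0.03 Å too long, which counts as a hit.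

Now we ask how high the climb is. A word on our energies comes first: the level is B3LYP-D3(BJ)/def2-SVP in the gas phase and the energies are given in electronic energy, unless something else is named; a barrier is counted from the separated molecules. The calculation gives a barrier of 47.4 kcal/mol in electronic energy above the separated molecules at M06-2X/def2-TZVP//B3LYP-D3(BJ)/def2-SVP in the gas phase. Beside that stands a barrier of 46.2 kcal/mol in electronic energy above the separated molecules at ωB97M-V/def2-TZVP//B3LYP-D3(BJ)/def2-SVP in the gas phase. For the saddle point on our board, we can write the climb out partner by partner: the 15.3 kcal/mol of electronic energy to distort partner A, the 21.8 kcal/mol of electronic energy to distort partner B and the electronic interaction energy of 7.1 kcal/mol between them add up to the barrier of 44.2 kcal/mol in electronic energy above the separated molecules at B3LYP-D3(BJ)/def2-SVP in the gas phase. The blind forecast of 29.0 kcal/mol for the barrier in electronic energy above the separated molecules at B3LYP-D3(BJ)/def2-SVP in the gas phase came out 15.2 kcal/mol too low.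

What do the frontier orbitals of the two molecules look like? Partner A has the HOMO of partner A at -5.5 eV at B3LYP-D3(BJ)/def2-SVP and the LUMO of partner A at 1.0 eV at B3LYP-D3(BJ)/def2-SVP. Partner B has the HOMO of partner B at -6.4 eV at B3LYP-D3(BJ)/def2-SVP and the LUMO of partner B at 0.1 eV at B3LYP-D3(BJ)/def2-SVP. Pairing them across the two molecules, we write down that the gap from the HOMO of partner A to the LUMO of partner B at B3LYP-D3(BJ)/def2-SVP, 5.6 eV, is smaller than the gap from the HOMO of partner B to the LUMO of partner A at B3LYP-D3(BJ)/def2-SVP, 7.5 eV.

How far have the bonds come at the top of the climb? We fix our terms: bond orders are Wiberg bond orders in the IAO basis and charges are IAO charges. For the two new contacts, we note that the bond order of C5-C4 at the transition state, 0.64, is larger than that of N9-C6, 0.14. In the two double bonds of the partners, the computed structure has C6-C4 with a bond order of 1.12 at the transition state and C5-N9 with a bond order of 1.27. We can also put the new contacts on a scale: C5-C4 has covered 64% of the way to its product bond order, and N9-C6 has covered 15% of the way to its product bond order. The pair of them shows a synchronicity of 0.38 at the transition state. On average the two forming bonds stand at 40% of their change in bond order at the transition state. Turning to the look of the saddle point as a whole, the blind forecast that the transition state would be central does not hold: the saddle point is early.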